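What could the forecaster see? Two drawn molecules, one drawn product, the list of changing bonds. It had no energy, no length, no optimised geometry. I start from the same place.

The structures come before anything else. I have `C1[N:1]=[N:4]1` and `C[OH:2]`, and they end as `C[O:2][N:4]1C[NH:1]1`. The ring molecule has three ring atoms, one carbon and two nitrogens, and the nitrogens are joined by a double bond. The other molecule is an alcohol with a methyl group on oxygen. To fix the names, partner A is `C[OH:2]`, which bears O2 and H2, and partner B is `C1[N:1]=[N:4]1`, which bears N1 and N4.

Which bonds must change? N1-H2 forms. N4-O2 forms. O2-H2 breaks. N1-N4 drops to a single bond. The four reacting atoms close a ring of four atoms at the transition state. That is all the drawing tells me.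

Now the forecast. The forecaster reasoned that turning the ring double bond into a single bond would release energy and should bring the barrier down. It reasoned that N1 carries a lone pair which could take up the proton without a contorted approach. The forecaster judged that additions through four centres would generally cost a lot, but expected these two helps to ease this one. For the proton, the forecaster expected a transfer roughly midway at the saddle point, with N1-H2 stretched accordingly. The forecaster thought the oxygen a weak attacker and N4 a weak target, so it expected N4-O2 to be the harder bond and still long. The forecaster expected a strongly energy-releasing step with both new bonds partly made, and so it guessed a central transition state.

Time for the energy, and I need the convention before it: barriers are counted from the separated molecules; unless something else is named they are given in electronic energy, in the gas phase, at B3LYP-D3(BJ)/def2-SVP. The climb comes out as a barrier of 50.9 kcal/mol in electronic energy above the separated molecules at B3LYP-D3(BJ)/def2-SVP in the gas phase. Against that number, the blind forecast of 35.0 kcal/mol for the barrier in electronic energy above the separated molecules at B3LYP-D3(BJ)/def2-SVP in the gas phase lies 15.9 kcal/mol under the calculated value.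

What does that climb consist of? I split it by partner. The electronic distortion energy of partner A at B3LYP-D3(BJ)/def2-SVP in the gas phase, 80.1 kcal/mol, is larger than that of partner B, 5.8 kcal/mol. Set against these costs is an electronic interaction energy of -34.9 kcal/mol between the two distorted partners at the transition state at B3LYP-D3(BJ)/def2-SVP in the gas phase.

Next the geometry, bond by bond. I take the proton's new bond. The optimised saddle point has N1-H2 measuring 1.13 Å at the transition state. The forecast of 1.30 Å for N1-H2 is 0.17 Å longer than the calculated value. For reference, the finished bond shows N1-H2 measuring 1.03 Å at the product end of the path.

Then the bond to oxygen. The same structure has N4-O2 measuring 2.08 Å at the transition state. On this distance, the forecast of 1.80 Å for N4-O2 is 0.28 Å shorter than the calculated value. At the other end I find N4-O2 measuring 1.42 Å at the product end of the path.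

The old bond to hydrogen remains. It starts with O2-H2 measuring 0.97 Å at the reactant end of the path, and the saddle point shows O2-H2 measuring 1.50 Å at the transition state.

What moves at the top? The structure has a single imaginary frequency of 820i cm-1. Within that mode, O2-H2 makes up 80% of the stretching of the three forming and breaking bonds in the imaginary mode, and N4-O2 makes up 1% of the stretching of the three forming and breaking bonds in the imaginary mode.

How far has each bond come? I need one definition: the charges are IAO charges and the bond orders are of Wiberg's kind, in the IAO basis. Now I go down the list. N1-H2 stands at 70% of its change in bond order at the transition state. O2-H2 stands at 72% of its change in bond order. N4-O2 stands at 49% of its change in bond order. The ring bond between the nitrogens carries an N1-N4 bond order of 1.42. One overall figure closes the list: on average the three forming and breaking bonds stand at 64% of their change in bond order. Where on the path does the saddle point sit? The blind forecast that the transition state would be central does not hold: this is a late transition state. With the geometries unchanged, a better level, ωB97M-V/def2-TZVP, gives this step a barrier of 62.9 kcal/mol.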